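Look at `Fc1ccc([C:9]#[N+:5][O-:2])cc1.Cl[CH:1]=[CH2:7]>>Fc1ccc([C:9]2=[N:5][O:2][C@H:1](Cl)[CH2:7]2)cc1` and start with what sits on the reacting atoms. C9 carries the para-fluorophenyl ring and is joined to N5, which is joined to O2. C1 carries the chlorine, and C7 is the bare methylene end. What has to happen? C9-C7 forms, O2-C1 forms, C9-N5 drops to a double bond, and C7-C1 drops to a single bond. The product holds a ring of five atoms.

The step drawn here, read from left to right, is a 1,3-dipolar cycloaddition of a nitrile oxide to an alkene.

What would you expect from these structures? The forecaster reasoned that the aryl group should nudge the barrier down. It judged the alkene only weakly activated, so the barrier should sit somewhat above the most activated cases. The forecaster expected a strongly exothermic step. It reasoned that two pi bonds would be traded for two new sigma bonds.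

Now for numbers. The level is ωB97M-V/def2-TZVP//B3LYP-D3(BJ)/def2-SVP in the gas phase, the energies are given in electronic energy and a barrier is counted from the separated molecules, unless something else is named. So how high is the climb? The calculation finds a barrier that comes to 14.3 kcal/mol above the separated molecules, in electronic energy at ωB97M-V/def2-TZVP//B3LYP-D3(BJ)/def2-SVP in the gas phase. The blind forecast of 15.0 kcal/mol for the barrier in electronic energy above the separated molecules at ωB97M-V/def2-TZVP//B3LYP-D3(BJ)/def2-SVP in the gas phase came out 0.7 kcal/mol too high, which counts as a hit.

But which barrier do you mean? Go through the other kinds of energy one at a time. Zero-point energy brings a barrier that comes to 15.2 kcal/mol above the separated molecules, in electronic energy with zero-point energy at ωB97M-V/def2-TZVP//B3LYP-D3(BJ)/def2-SVP in the gas phase. Enthalpy brings a barrier that comes to 14.7 kcal/mol above the separated molecules, in enthalpy at ωB97M-V/def2-TZVP//B3LYP-D3(BJ)/def2-SVP in the gas phase.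

The free energy of activation is the free energy of the saddle point minus that of the separated molecules. For this kind of energy you get a barrier that comes to 26.9 kcal/mol above the separated molecules, in free energy (harmonic, 1 atm) at ωB97M-V/def2-TZVP//B3LYP-D3(BJ)/def2-SVP in the gas phase. Handling the low modes apart brings a barrier that comes to 27.6 kcal/mol above the separated molecules, in free energy (low modes after Grimme, 1 atm) at ωB97M-V/def2-TZVP//B3LYP-D3(BJ)/def2-SVP in the gas phase. The standard state comes next, and the two free energies become a barrier that comes to 25.0 kcal/mol above the separated molecules, in free energy (harmonic, 1 M) at ωB97M-V/def2-TZVP//B3LYP-D3(BJ)/def2-SVP in the gas phase and a barrier that comes to 25.7 kcal/mol above the separated molecules, in free energy (low modes after Grimme, 1 M) at ωB97M-V/def2-TZVP//B3LYP-D3(BJ)/def2-SVP in the gas phase.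

What if you keep the geometries and swap the functional? One set of structures, the saddle point and the minima on both sides as optimised at B3LYP-D3(BJ)/def2-SVP, gives a barrier in electronic energy above the separated molecules in the gas phase of 9.5 kcal/mol at B3LYP-D3(BJ)/def2-SVP, 16.9 kcal/mol at M06-2X/def2-TZVP, 14.6 kcal/mol at ωB97X-D/6-311+G(d,p), 16.1 kcal/mol at ωB97X-D/def2-TZVP and 14.3 kcal/mol at ωB97M-V/def2-TZVP. Take each change in turn. In electronic energy in the gas phase, the change from B3LYP-D3(BJ)/def2-SVP to M06-2X/def2-TZVP//B3LYP-D3(BJ)/def2-SVP raises the barrier, counted from the separated molecules, by 7.4 kcal/mol. In electronic energy in the gas phase, the change from B3LYP-D3(BJ)/def2-SVP to ωB97X-D/def2-TZVP//B3LYP-D3(BJ)/def2-SVP raises the barrier, counted from the separated molecules, by 6.6 kcal/mol. In electronic energy in the gas phase, the change from B3LYP-D3(BJ)/def2-SVP to ωB97X-D/6-311+G(d,p)//B3LYP-D3(BJ)/def2-SVP raises the barrier, counted from the separated molecules, by 5.1 kcal/mol.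

And the continuum models? At B3LYP-D3(BJ)/def2-SVP, in electronic energy, a conductor-like polarizable continuum model of acetonitrile in place of the gas phase moves the barrier, counted from the separated molecules, by 0.9 kcal/mol: the two values count as about the same; at B3LYP-D3(BJ)/def2-SVP, in electronic energy, the SMD (solvation model based on density) continuum model of acetonitrile in place of the gas phase moves the barrier, counted from the separated molecules, by 0.4 kcal/mol: the two values count as about the same. At B3LYP-D3(BJ)/def2-SVP, in electronic energy, a conductor-like polarizable continuum model of toluene in place of the gas phase moves the barrier, counted from the separated molecules, by 0.5 kcal/mol: the two values count as about the same; at B3LYP-D3(BJ)/def2-SVP, in electronic energy, the SMD (solvation model based on density) continuum model of toluene in place of the gas phase moves the barrier, counted from the separated molecules, by 0.7 kcal/mol: the two values count as about the same.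

Where does the step lead? The path ends on a reaction energy of -48.7 kcal/mol between the minima at the two ends of the path, in electronic energy at ωB97M-V/def2-TZVP//B3LYP-D3(BJ)/def2-SVP in the gas phase. It also carries a reaction energy of -39.6 kcal/mol between the minima at the two ends of the path, in electronic energy at B3LYP-D3(BJ)/def2-SVP in the gas phase. The step has a reaction energy of -53.3 kcal/mol between the separate, relaxed molecules of the two sides, in electronic energy at ωB97M-V/def2-TZVP//B3LYP-D3(BJ)/def2-SVP in the gas phase. The blind forecast of -46.0 kcal/mol for the reaction energy in electronic energy between the separate, relaxed molecules of the two sides at ωB97M-V/def2-TZVP//B3LYP-D3(BJ)/def2-SVP in the gas phase came out 7.3 kcal/mol too high.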